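Of the two new carbon-carbon bonds on this board, which one moves first? Let us write the step out: `O=[C:8]=[C:6](F)F.N#C[C:9]#[C:3]C#N>>N#C[C:9]1=[C:3](C#N)[C:6](F)(F)[C:8]1=O`. The step drawn here, read from left to right, is a [2+2] cycloaddition of a ketene with an alkyne to a cyclobutenone. Partner A is `O=[C:8]=[C:6](F)F`, which bears C6 and C8, and partner B is `N#C[C:9]#[C:3]C#N`, which bears C3 and C9.

We read the drawing atom by atom. C8 carries the oxygen and C6 carries both fluorines, while C3 and C9 each carry a cyano group. The bonds C6-C3 and C8-C9 form. C6-C8 drops to a single bond, and C9-C3 goes from triple to double. The product is a ring of four carbon atoms.

Before we turn to the geometry, how do the frontier orbitals of the two partners line up? There are two ways to pair them, and we put both on the board. The gap from the HOMO of partner B to the LUMO of partner A at B3LYP-D3(BJ)/def2-SVP, 6.3 eV, is larger than the gap from the HOMO of partner A to the LUMO of partner B at B3LYP-D3(BJ)/def2-SVP, 3.3 eV.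

Now we go to the saddle point and ask how the two forming bonds stand there. The optimised structure has C6-C3 at 2.86 Å and C8-C9 at 1.99 Å at the transition state. We also want to know how far each has come, and here charges are IAO charges and bond orders are Wiberg bond orders in the IAO basis, at B3LYP-D3(BJ)/def2-SVP. The forming bonds stand at C6-C3 with a bond order of 0.11 at the transition state and C8-C9 with a bond order of 0.33. In terms of progress, C6-C3 has made 11% of its change in bond order, and C8-C9 has made 34% of its change in bond order. What is the sequence along the whole path? Along the path C8-C9 changes before C6-C3. The path runs in two stages through a single transition state, with no minimum between them. And where does the saddle point sit between the two ends? The transition state is early.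

What about the two bonds that give up order? At the same point we find C6-C8 with a bond order of 1.39 at the transition state and C9-C3 with a bond order of 2.20. Does the charge shift on the two carbons of partner A on the way there? We write down C8 with a charge of 0.33 e at the reactant end of the path, next to C8 with a charge of 0.28 e at the transition state. For the neighbouring carbon we write down C6 with a charge of 0.37 e at the reactant end of the path, next to C6 with a charge of 0.44 e at the transition state.

At the end of the path the ring has a C6-C3 distance of 1.54 Å at the product end of the path and a C8-C9 distance of 1.52 Å.

How high is the climb to the saddle point, and where does the step end? Unless something else is named, an energy here is an electronic energy at ωB97M-V/def2-TZVP on geometries from B3LYP-D3(BJ)/def2-SVP in the gas phase and a barrier is counted from the complex of the two partners. The calculation gives a 20.0 kcal/mol barrier at ωB97M-V/def2-TZVP//B3LYP-D3(BJ)/def2-SVP in the gas phase, in electronic energy, above the complex of the two partners. For the step as a whole we arrive at a reaction energy of -65.8 kcal/mol at ωB97M-V/def2-TZVP//B3LYP-D3(BJ)/def2-SVP in the gas phase, in electronic energy, between the minima at the two ends of the path.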